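`C/[CH:1]=[N+:7](/C)[O-:5].FC(F)(F)OC[C:3]#[CH:9]>>C[C@H:1]1[N:7](C)[O:5][CH:9]=[C:3]1COC(F)(F)F`

`C=C/[CH:1]=[N+:7](/C)[O-:5].FC(F)(F)OC[C:3]#[CH:9]>>C=C[C@H:1]1[N:7](C)[O:5][CH:9]=[C:3]1COC(F)(F)F`

Taken from left to right as drawn, each of the two reactions is a 1,3-dipolar cycloaddition of a nitrone to an alkyne.

Same in both reactions: the alkyne partner and the nitrone frame. The left-hand side holds two molecules. One is the alkyne, with C3 triple-bonded to the terminal carbon C9; C3 carries a methylene group linked through oxygen to a trifluoromethyl group. The other is the nitrone: C1 is double-bonded to N7, N7 carries a methyl group and a formal positive charge, and O5, bonded to N7, carries a formal negative charge. The right-hand side holds one molecule, a five-membered ring of C1, C3, C9, O5 and N7, with both formal charges gone. New on the right are the bonds C1-C3 and O5-C9. C1-N7 drops to a single bond, and C3-C9 is a double bond on the right. No pair of atoms bonded on the left is unbonded on the right. The one changed group: a methyl group in the methyl member, a vinyl group in the vinyl member. On the left it sits directly on C1, an atom whose bonds change. On the right it is on C1 again, now a ring carbon bonded to C3 and N7, and the group itself lies outside the ring.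

Which member has the lower, that is the more negative, reaction energy is said only for differences above 1.0 kcal/mol; what is compared throughout is the electronic reaction energy in the gas phase; either member's reaction energy is a difference between the separate, relaxed molecules of the two sides: right-hand side less left-hand side; the structures of reactants and products were optimised once, at B3LYP-D3(BJ)/def2-SVP, and both levels use them.

For the reaction energy at M06-2X/def2-TZVP the calculation returns -49.4 kcal/mol for the methyl member and -46.1 kcal/mol for the vinyl member: a difference of 3.3 kcal/mol, and the methyl member lies lower.

Taken at ωB97M-V/def2-TZVP, the reaction energy is -52.2 kcal/mol in the methyl member's case and -49.8 kcal/mol in the vinyl member's; the difference comes to 2.4 kcal/mol, and the lower value belongs to the methyl member.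

The vinyl member's reaction energy less the methyl member's equals the energy of an exchange on paper, in which the vinyl member's reaction runs forwards and the methyl member's backwards.

From M06-2X/def2-TZVP to ωB97M-V/def2-TZVP, -2.8 kcal/mol is the shift of the methyl member's reaction energy and -3.7 kcal/mol that of the vinyl member's; the difference was +3.3 kcal/mol and becomes +2.4 kcal/mol: a change of 0.9 kcal/mol.

Within the class (474 counted pairs from 451 reactions), this change of level shifts a reaction energy by 2.8 kcal/mol and the difference within a pair by 0.3 kcal/mol, median sizes; in eight pairs out of ten the difference changes by at most 0.6 kcal/mol; for the 319 pairs that can be ranked at M06-2X/def2-TZVP, the ranking at ωB97M-V/def2-TZVP is the same in 298, reversed in none and too close to call in 21; this pair was itself counted for the class.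

Given a further pair from this class, no correction is applied: the difference at M06-2X/def2-TZVP is taken over at ωB97M-V/def2-TZVP, and eight times out of ten that misses by 0.6 kcal/mol or less; the lower member stays the lower in 298 of 319 pairs that can be ranked; single reaction energies are shifted at least twice as much, 2.8 kcal/mol against 0.3 kcal/mol in the median; the 0.6 kcal/mol reflects how the differences scatter, not how accurate either level is.

This pair: a change of 0.9 kcal/mol in the difference, outside the 0.6 kcal/mol that covers eight pairs in ten; the methyl member stays the lower member, at M06-2X/def2-TZVP and at ωB97M-V/def2-TZVP.

How often such an estimate holds was counted on some computed cases of the class; for further cases it may hold less often.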